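Two structures and one arrow come before any first thought: `[CH:3](=[O:1])[C@@H]([C@H](C)CC)C.O1CC[C:2]([N:4]2[C@H]([C:7](=O)[OH:11])CCC2)=[CH:6]C1>>C[C@H](CC)[C@@H](C)[C@@H:3]([OH:1])[C@@H:6]1/[C:2](CCOC1)=[N+:4]1/CCC[C@H]1[C:7](=O)[O-:11]`. In kind, the step is an addition of a proline enamine to an aldehyde. First thought: the forecaster reasoned that C6 should attack C3 while the acid would hand H11 to O1 in one cyclic event.

The drawing itself is plain enough. In the substrate, C3 carries O1 as the aldehyde group. In the pyranone proline enamine, C2 bears N4 and is doubly bonded to C6, and the acid group holds H11 on O11, with O11 attached to C7. Between the two sides, C3-C6 forms, O1-H11 forms and H11-O11 breaks. C2-C6 becomes single, N4-C2 rises to a double bond and C3-O1 turns into a single bond. The product carries a positive charge on N4 and a negative charge on O11.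

The forecaster reasoned that separating charge with no proton transfer would be very costly. It reasoned that the proton should be strongly shared between O11 and O1 at the saddle point. The forecaster argued that O1 should become a much stronger base than O11 as C3 pyramidalises. The forecaster judged that H11 should sit slightly closer to O11, because the acid bond would only be stretching as O1 gained charge.

For the barrier, the forecaster thought that contact between acid and aldehyde should offset much of the intrinsic cost of the saddle point. The forecaster assumed that bringing two molecules together would be the heaviest item in the free-energy bill. The forecaster reasoned that the oxygen-bearing methylene beside C6 should slightly lower its nucleophilicity. It expected the branched chain on the aldehyde to push the barrier up a little as well.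

Coordinates and energies were produced by a neural network potential named OrbMol v2. Barriers start from the separated molecules, as gas-phase free energy (1 atm, 298 K, low modes treated after Grimme), if nothing else is said. Between the two sides of the drawing stands a reaction energy of 9.3 kcal/mol, between the separate, relaxed molecules of both sides. The calculation puts the step itself at a 25.3 kcal/mol barrier, and the blind guess of 19.0 kcal/mol for the barrier lay 6.3 kcal/mol too low. The path began from a single initial conformer.

Now to the bonds at the saddle point. Wiberg bond orders stem from GFN2-xTB. The new carbon-carbon contact shows C3-C6 measuring 1.98 Å at the transition state, with C3-C6 with a bond order of 0.42. Within the enamine unit the saddle point has C2-C6 with a bond order of 1.34 and N4-C2 with a bond order of 1.38. The aldehyde group there shows C3-O1 with a bond order of 1.42, and the acid group shows O11-C7 with a bond order of 1.26.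

That leaves the proton, seen from each oxygen in turn. In the product, the hydroxyl group on C3 has O1-H11 at 0.99 Å at the path's end. The saddle point gives O1-H11 with a bond order of 0.22 at the transition state. The same structure has an O1-H11 length of 1.38 Å in the transition state, and the guess of 1.25 Å for O1-H11 ended up 0.13 Å too short.

On the acid side, the reactant has H11-O11 measuring 0.98 Å at the path's reactant end. The computed saddle point shows H11-O11 with a bond order of 0.61 at the saddle point. Its geometry has H11-O11 of length 1.06 Å at the saddle point, and the guess of 1.18 Å for H11-O11 proved 0.12 Å too long. The potential mimics ωB97M-V/def2-TZVPD. A correction fitted to DFT on related steps lowered the energy of the saddle point by three tenths of a kcal/mol.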